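Student: How close can somebody get to the saddle point of `O[NH:3][CH2:2][CH:5]=[C:6]=[O:7]>>O[NH:3][C:6](=[O:7])[CH:5]=[CH2:2]` who has nothing but the drawn structures?

Tutor: Begin with what the forecaster could see, and what not. It saw the reactant `O[NH:3][CH2:2][CH:5]=[C:6]=[O:7]` and the product `O[NH:3][C:6](=[O:7])[CH:5]=[CH2:2]`, it was told which bonds change, and it knew the method and the medium. It saw none of the numbers of the calculation. The drawings themselves say a good deal. In the reactant N3 carries a hydroxyl group and is bonded to the methylene carbon C2. C2 is bonded to C5, and C5 is doubly bonded to C6, which in turn is doubly bonded to O7. In the product N3 sits on C6 and C2 is a terminal methylene carbon. Between the two pictures N3-C2 breaks and N3-C6 forms. C5-C2 rises to a double bond, and C6-C5 drops to a single bond. The reacting atoms N3, C2, C5 and C6 form a ring of four atoms at the transition state.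

From here the forecaster reasoned in two directions. It thought that C6 would accept the lone pair of N3 readily, and it expected the emerging interplay of N3, C6 and O7 to steady the transition state. Against this, the forecaster mistook N3-C2, which is in fact allylic and so weakened, for an ordinary single bond with no weakness, and judged that breaking it within so small a ring should be costly. The forecaster also thought that the hydroxyl group on N3 would blunt the nitrogen as a nucleophile. On balance it expected a barrier that the drive toward the product would not remove. For the geometry, the forecaster expected the new bond to C6 to be advanced, and it expected the old bond to C2 to be stretched but not severed. The forecaster argued that the energy released should push the transition state toward the reactant side, but that the effort of stretching a supposedly firm single bond would hold it near the middle.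

Now the calculation, geometry before energy. At the saddle point it gives 1.98 Å for N3-C2 and 1.55 Å for N3-C6 at the transition state. A word on the quantities that come next: charges are IAO charges and bond orders are Wiberg bond orders in the IAO basis, at B3LYP-D3(BJ)/def2-SVP on the data set's geometries. The calculation gives a bond order of 0.51 for N3-C2 at the transition state and a bond order of 0.81 for N3-C6. Expressed as shares of the change: N3-C2 has made 51% of its change in bond order, and N3-C6 has made 66% of its change in bond order. For the pair the calculation says that on average the two forming and breaking bonds stand at 59% of their change in bond order. In the carbon frame it gives a bond order of 1.31 for C5-C2 and a bond order of 1.35 for C6-C5, and for the carbonyl it gives a bond order of 1.68 for C6-O7.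

The next question is how high the saddle point stands, and that needs a convention: what follows is electronic energy at B3LYP-D3/TZVP in the gas phase wherever nothing else is named, with each barrier counted from the reactant as the data set optimised it on its own. The saddle point and the energies, at B3LYP-D3/TZVP, come from the RGD1 data set, which assigned the saddle point to this reaction with a trained classifier and reports no path followed from it at a DFT level; ours, on the data set's geometries, are the bond orders and charges, at B3LYP-D3(BJ)/def2-SVP. The data set lists this step in the opposite direction: the side told here as the reactant is the one that it lists as the product, and the barrier told here is counted from the data set's own energies of the saddle point and of that side. For the step as told here the calculation gives a barrier of 45.0 kcal/mol in electronic energy at B3LYP-D3/TZVP in the gas phase (above the reactant as the data set optimised it on its own). Between the two sides it gives a reaction energy in electronic energy at B3LYP-D3/TZVP in the gas phase (between the molecules of the two sides, each as the data set optimised it on its own) that comes to -16.7 kcal/mol. For the way back it gives a reverse barrier of 61.7 kcal/mol in electronic energy at B3LYP-D3/TZVP in the gas phase (above the product as the data set optimised it on its own).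

That leaves the verdicts, item by item. On the breaking bond: the blind forecast of 2.00 Å for N3-C2 at the transition state came out 0.02 Å too long, which counts as a hit. On the forming bond: the forecast of 1.85 Å for N3-C6 came out 0.30 Å too long. On the look of the saddle point: the blind forecast that the transition state would be central holds: this is a central transition state. On the height: the blind forecast of 36.0 kcal/mol for the barrier in electronic energy at B3LYP-D3/TZVP in the gas phase (above the reactant as the data set optimised it on its own) came out 9.0 kcal/mol too low.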